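In `Clc1ccc([C:6]#[N+:3][S-:1])cc1` C6 carries a para-chlorophenyl group and is triply bonded to N3, which bears a formal plus charge and is bonded to S1, which bears a formal minus charge. In `c1coc([CH:5]=[CH2:4])n1` C5 carries an oxazole ring, attached through the ring carbon between oxygen and nitrogen, and C4 is the methylene end of the double bond C4-C5. The product `Clc1ccc([C:6]2=[N:3][S:1][C@@H:5](c3ncco3)[CH2:4]2)cc1` holds a five-membered ring made of C6, N3, S1, C5 and C4, with the oxazole ring on C5 and the para-chlorophenyl group on C6. Two bonds form, C6-C4 and S1-C5. C4-C5 drops to a single bond, and C6-N3, drawn triple in the reactant, is drawn double in the product. As drawn, from left to right, this step is a 1,3-dipolar cycloaddition of a nitrile sulfide to an alkene.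

The saddle point and the minima on both sides were optimised at B3LYP-D3(BJ)/def2-SVP, and every other level named here is a single point on those structures. How high does the saddle point stand above the separated molecules, and how high above the complex of the two partners? What is the reaction energy? How far do these numbers differ from level to level?

The level is B3LYP-D3(BJ)/def2-SVP in the gas phase and the energies are given in electronic energy, unless something else is named; a barrier is counted from the separated molecules. The calculation finds a barrier of 1.9 kcal/mol in electronic energy above the separated molecules at B3LYP-D3(BJ)/def2-SVP in the gas phase. The same saddle point also carries a barrier of 12.4 kcal/mol in electronic energy above the complex of the two partners at B3LYP-D3(BJ)/def2-SVP in the gas phase. Counted from the complex of the two partners the barrier in electronic energy at B3LYP-D3(BJ)/def2-SVP in the gas phase is 10.5 kcal/mol higher than counted from the separated molecules. One caution: in a basis of this size each partner borrows the other's basis functions once the two are close, which lowers the complex and the transition state by a few kcal/mol against the separated molecules (basis-set superposition). For the two sides of the step, the optimised structures yield a -42.2 kcal/mol reaction energy in electronic energy between the separate, relaxed molecules of the two sides at B3LYP-D3(BJ)/def2-SVP in the gas phase.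

The next level differs from the geometry's own in the basis set alone. On the same structures the step has a barrier of 4.5 kcal/mol in electronic energy above the separated molecules at B3LYP-D3(BJ)/def2-TZVP//B3LYP-D3(BJ)/def2-SVP in the gas phase. Its two sides are separated by a -38.8 kcal/mol reaction energy in electronic energy between the separate, relaxed molecules of the two sides at B3LYP-D3(BJ)/def2-TZVP//B3LYP-D3(BJ)/def2-SVP in the gas phase. Set against B3LYP-D3(BJ)/def2-SVP, B3LYP-D3(BJ)/def2-TZVP//B3LYP-D3(BJ)/def2-SVP raises the barrier, counted from the separated molecules, by 2.6 kcal/mol, both in electronic energy in the gas phase.

The remaining level has another functional and another basis set. Its single point on the saddle point yields a barrier of 7.2 kcal/mol in electronic energy above the separated molecules at M06-2X/6-311+G(d,p)//B3LYP-D3(BJ)/def2-SVP in the gas phase. For the two sides, the single points yield a -46.1 kcal/mol reaction energy in electronic energy between the separate, relaxed molecules of the two sides at M06-2X/6-311+G(d,p)//B3LYP-D3(BJ)/def2-SVP in the gas phase. Set against B3LYP-D3(BJ)/def2-SVP, M06-2X/6-311+G(d,p)//B3LYP-D3(BJ)/def2-SVP raises the barrier, counted from the separated molecules, by 5.3 kcal/mol, both in electronic energy in the gas phase.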